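`COC(=O)[C:7]#[N+:4][N-:9]C.CN(C)C(=O)[C:6]#[CH:8]`

The bonds C7-C8 and N9-C6 have to be made in `COC(=O)[C:7]#[N+:4][N-:9]C.CN(C)C(=O)[C:6]#[CH:8]>>COC(=O)[c:7]1[n:4][n:9](C)[c:6](C(=O)N(C)C)[cH:8]1`. As drawn, from left to right, this step is a 1,3-dipolar cycloaddition of a nitrile imine to an alkyne.

The molecule on the left is the nitrile imine, with its chain of reacting atoms in the order C7, N4, N9. C7 is joined to N4 by a triple bond, N4 carries the formal plus charge, and N9, bonded to N4, carries the formal minus charge. C7 bears a methyl ester group, attached through the carbonyl carbon of the ester, and N9 bears a methyl group. The other molecule is the alkyne, with a triple bond between C6 and C8. C8 is the end of the chain and carries one hydrogen; C6 carries a dimethylamide group, attached through the carbonyl carbon of the amide.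

The product is one molecule built on a five-membered ring of three carbons and two nitrogens, with the ring atoms in the order C7, N4, N9, C6, C8. The product holds no triple bond: C7 and N4 are ring neighbours, and C8 and C6 are ring neighbours. The formal charges on N4 and N9 are gone as well. In the ring, the ester group on C7 stands next to C8 with its hydrogen, and the dimethylamide group on C6 stands next to N9 with its methyl group.

A reaction energy is the difference between the separate, relaxed molecules of the two sides; both levels are run on one set of geometries, from B3LYP-D3(BJ)/def2-SVP; the energies are electronic, in the gas phase. From B3LYP/def2-SVP to B3LYP-D3(BJ)/def2-SVP this step's reaction energy goes from -109.2 kcal/mol to -117.0 kcal/mol, a shift of -7.8 kcal/mol. Over 384 counted steps of this class, the shift has its median at -7.7 kcal/mol; -9.7 kcal/mol to -5.3 kcal/mol holds eight of ten; this step, one of those counted, lies inside that span. With a further step of this class in hand, the estimate of the reaction energy at B3LYP-D3(BJ)/def2-SVP is the value at B3LYP/def2-SVP less 7.7 kcal/mol, give or take 2.4 kcal/mol, as far as that span reaches from the median; that margin is on the change of level alone. This step by the rule: -109.2 kcal/mol less 7.7 kcal/mol comes to -116.9 kcal/mol; the value computed at B3LYP-D3(BJ)/def2-SVP is -117.0 kcal/mol, 0.1 kcal/mol away, inside the margin.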